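Question: how high is the barrier of the step below, and how long are its two changing bonds at the transition state?

The forecaster saw the structures, the bonds that change and what was asked. It saw no number of the calculation. The reaction as drawn is `N(c1cc(c([nH]c1)=O)-c1cccc(C)c1)C(=O)c1c[cH:6][c:10](F)[cH:3][c:1]1[O:4][C:7](C)(C)[CH:9]=[CH2:2]>>c1(cc(-c2cc(C)ccc2)c(=O)[nH]c1)NC(=O)C1[C:1](=[O:4])[C@@H:3]([C:10](=[CH:6]C=1)F)[CH2:2][CH:9]=[C:7](C)C`. In kind, the step is the Claisen rearrangement of an allyl aryl ether.

In the reactant O4 joins the ring carbon C1 to C7, and C7 carries two methyl groups and the vinyl group made of C9 and C2. One ring neighbour of C1 carries the amide, and the other is C3. The ring atom beyond C3 is C10, which bears the fluorine. Between reactant and product C2-C3 forms and C7-O4 breaks. O4-C1 turns into a double bond, which makes C1 a ketone carbon. C9-C7 turns into a double bond and C2-C9 turns into a single bond. In the ring C1-C3 and C3-C10 drop to single bonds, and C10-C6 becomes double.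

The forecaster reasoned that the ring would lose its aromatic character with nothing to compensate in this step, and it concluded that this should push the barrier up. The forecaster expected the two methyl groups on C7 to weaken the carbon-oxygen bond. It reasoned that they would stabilise positive, allyl-like character at C7 and C2, and that the barrier should fall against that of the parent ether. The forecaster thought that the amide would make the aryloxy group a better leaving fragment, and that this should help slightly. The forecaster reasoned that the tertiary centre would make cleavage of C7-O4 the further advanced of the two changes. It expected C2-C3 to remain long at the transition state, because forming it would disrupt the ring.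

Now the calculation. Both energies and geometries rest on a neural network potential named OrbMol v2. The scale is gas-phase electronic energy, from the reactant-side minimum. For this step the climb comes out as a barrier of 29.6 kcal/mol. The blind guess of 30.0 kcal/mol for the barrier ended up 0.4 kcal/mol too high. The energy balance of the step is a reaction energy of 4.9 kcal/mol, between the minima at either end. A single initial conformer lies behind the barrier.

Next come the bonds. Wiberg bond orders come from GFN2-xTB. Around the breaking bond the saddle point shows a bond order of 0.23 for C7-O4 in the transition state and a bond order of 1.43 for O4-C1. Around the forming bond it shows a bond order of 0.29 for C2-C3 and a bond order of 1.20 for C1-C3. The remaining ring bonds have a bond order of 1.27 for C3-C10 and a bond order of 1.49 for C10-C6. The allyl unit has a bond order of 1.39 for C9-C7 and a bond order of 1.51 for C2-C9.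

The lengths answer the second part of the question. The ether link in the reactant shows a C7-O4 distance of 1.47 Å at the path's start. The saddle point has C7-O4 at 2.19 Å in the transition structure. The forecast of 2.35 Å for C7-O4 came out 0.16 Å too long. The new bond in the product stands at C2-C3 at 1.57 Å at the product end of the path. The saddle point has C2-C3 at 2.23 Å at the saddle. The forecast of 2.45 Å for C2-C3 lay 0.22 Å too long. The potential was built to copy ωB97M-V with def2-TZVPD. A shift fitted to DFT on like steps lowered the energy of the saddle point by three tenths of a kcal/mol. A hydrogen bond that is not drawn joins a hydrogen on nitrogen to O4 at all three points.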